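The question is how high the barrier is for `c1(nc(nc2c1c(ccc2)C#Cc1c[c:2]([cH:3][cH:5]c1OC)OC)N)N.[CH3:6]>>O([C:2]1[C@@H:3]([CH:5]C(OC)=C(C#Cc2c3c(ccc2)nc(N)nc3N)C=1)[CH3:6])C`, and how long C3-C6 is at the saddle point.

The forecaster could see the structures and the bonds that change, but it could see no number from the calculation. In the reactants C3 is a ring carbon that bears hydrogen and is bonded to C2 and C5. C2 carries a methoxy group, and C6 is the carbon of the methyl radical. In the product C3-C6 is a new bond. The drawing shows an addition of a small carbon radical to a ring carbon of a six-membered aromatic ring.

The forecaster reasoned that C3 would turn from planar to tetrahedral with the new bond. It reasoned that attack at C3 would spread the unpaired electron over C5, C2 and the ring carbon para to C3. The forecaster expected the methoxy group on C2 to donate into that spin. It expected the alkyne at the para carbon to extend the spin toward the far ring system. The forecaster concluded that this should lower the electronic barrier slightly relative to plain benzene. It judged that polar help should be small because the methyl radical would be nearly neutral. The forecaster thought the free energy barrier would be dominated by the cost of joining two species into one at the standard state. It reasoned that lost translational and rotational entropy and the zero-point change should add to the electronic barrier. It expected new low modes to offset part of that loss. For the geometry, the forecaster reasoned that the transition state should be early because nothing else would break. It expected a nearly flat methyl group. It also expected the extra stabilization of the product radical to keep the forming bond long.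

Gas-phase free energy (298 K, 1 atm, low modes after Grimme) is meant, measured from the separate molecules. The neural network potential OrbMol v2 provided both energies and geometries.

For this addition the computation yields a barrier of 17.3 kcal/mol. The blind guess of 16.0 kcal/mol for the barrier lay 1.3 kcal/mol too low. Between the two sides of the step stands a reaction energy that comes to -12.6 kcal/mol between the isolated, relaxed molecules of both sides. The path began from a single initial conformer.

The ring bonds at C3 come next, with a C2-C3 separation of 1.39 Å at the path's start and a C3-C5 distance of 1.38 Å at the reactant end of the path. The next pair is a C2-C3 distance of 1.41 Å at the saddle point and a C3-C5 distance of 1.41 Å at the saddle point. Then come a C2-C3 distance of 1.50 Å in the path's last minimum and a C3-C5 distance of 1.50 Å at the path's end. The new bond has C3-C6 of length 1.54 Å at the product end. The distance asked for is a C3-C6 distance of 2.26 Å in the transition structure. The forecast of 2.31 Å for C3-C6 was 0.05 Å too long. The potential imitates ωB97M-V in def2-TZVPD. To agree with DFT on similar steps, the energy of the separated reactants was raised by four tenths of a kcal/mol.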